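Notes to self on the allyl vinyl ether `Fc1cccc(/[CH:8]=[CH:9]\[CH2:7][O:1][CH:2]=[CH2:3])c1`. Start with what sits where. C8 carries the fluorophenyl ring, with the fluorine on the ring's meta position, and C8 is doubly bonded to C9. C9 is joined to the methylene C7, and C7 hangs on the ether oxygen O1. On the far side of O1 comes the vinyl group, C2 and then the terminal methylene C3. Counting along the chain gives C3, C2, O1, C7, C9, C8: six atoms, a double bond at each end, and a carbon-oxygen single bond in the middle.

The product is `Fc1cccc([C@H:8]([CH2:3][CH:2]=[O:1])[CH:9]=[CH2:7])c1`. Reading one drawing against the other: C3-C8 forms and O1-C7 breaks. C2-O1 rises to a double bond, giving the aldehyde. C7-C9 rises to a double bond, giving the new terminal vinyl group. C3-C2 drops to a single bond, and C9-C8 drops to a single bond. C8 becomes a stereocentre that bears the aryl ring, the vinyl group and the chain to the aldehyde. At the saddle point the reacting atoms form a ring of six atoms, in the chair shape.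

The saddle point and the minima on both sides were optimised at B3LYP-D3(BJ)/def2-SVP in the gas phase; every other level named below is a single point on those geometries. Two things are open. How high is the barrier at each level? And by how much does each of the other levels stand off from the geometry's own?

Convention for the energies, written down once: barriers are counted from the reactant at its lowest located minimum; unless something else is named they are given in electronic energy, in the gas phase, at B3LYP-D3(BJ)/def2-SVP.

Barriers, then: on the geometries optimised at B3LYP-D3(BJ)/def2-SVP, the saddle point's and those of the minima on both sides, the barrier in electronic energy above the reactant at its lowest located minimum in the gas phase comes to 30.5 kcal/mol at B3LYP-D3(BJ)/def2-SVP, 32.6 kcal/mol at B3LYP/6-31G(d), 28.7 kcal/mol at B3LYP-D3(BJ)/6-31G(d) and 36.2 kcal/mol at ωB97X-D/def2-TZVP.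

Reaction energies get their own paragraph. For the geometry's own level the calculation finds a -13.9 kcal/mol reaction energy in electronic energy between the separate, relaxed molecules of the two sides at B3LYP-D3(BJ)/def2-SVP in the gas phase. The next level in the list yields a -12.3 kcal/mol reaction energy in electronic energy between the separate, relaxed molecules of the two sides at B3LYP/6-31G(d)//B3LYP-D3(BJ)/def2-SVP in the gas phase. With the dispersion term switched on, the result is a -14.2 kcal/mol reaction energy in electronic energy between the separate, relaxed molecules of the two sides at B3LYP-D3(BJ)/6-31G(d)//B3LYP-D3(BJ)/def2-SVP in the gas phase. The remaining level comes out with a -15.7 kcal/mol reaction energy in electronic energy between the separate, relaxed molecules of the two sides at ωB97X-D/def2-TZVP//B3LYP-D3(BJ)/def2-SVP in the gas phase.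

Now the shifts in the barrier, same order of levels. To begin, set against B3LYP-D3(BJ)/def2-SVP, B3LYP/6-31G(d)//B3LYP-D3(BJ)/def2-SVP raises the barrier, counted from the reactant at its lowest located minimum, by 2.1 kcal/mol, both in electronic energy in the gas phase. Next, set against B3LYP-D3(BJ)/def2-SVP, B3LYP-D3(BJ)/6-31G(d)//B3LYP-D3(BJ)/def2-SVP lowers the barrier, counted from the reactant at its lowest located minimum, by 1.8 kcal/mol, both in electronic energy in the gas phase. And for the remaining level, set against B3LYP-D3(BJ)/def2-SVP, ωB97X-D/def2-TZVP//B3LYP-D3(BJ)/def2-SVP raises the barrier, counted from the reactant at its lowest located minimum, by 5.6 kcal/mol, both in electronic energy in the gas phase.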